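`[CH:2]#[N+:6][O-:8].C=CCN1C(=O)[CH:7]=[CH:1]C1=O>>C=CCN1C(=O)[C@@H:7]2[CH:2]=[N:6][O:8][C@@H:1]2C1=O`

`Cl[C:2]#[N+:6][O-:8].C=CCN1C(=O)[CH:7]=[CH:1]C1=O>>C=CCN1C(=O)[C@H:7]2[C:2](Cl)=[N:6][O:8][C@H:1]2C1=O`

Taken from left to right as drawn, each of the two reactions is a 1,3-dipolar cycloaddition of a nitrile oxide to an alkene.

The same alkene is on the left-hand side of the hydrogen member and of the chloro member: a five-membered cyclic imide whose ring double bond joins C7 and C1, with an allyl group on the imide nitrogen. Its partner on that side is a nitrile oxide, a linear chain of C2, N6 and O8 with a triple bond between C2 and N6, a positive formal charge on N6 and a negative one on O8. The right-hand side of each member is one molecule, in which a new five-membered ring of C2, N6, O8, C1 and C7 is fused to the imide ring along C7-C1. Two bonds form in both members: C2-C7 and O8-C1. No bond breaks as drawn. C7-C1 drops to a single bond, C2-N6 drops to a double bond, and the formal charges on N6 and O8 are gone. The one group that is changed is the substituent on C2: a hydrogen atom in the hydrogen member, a chlorine atom in the chloro member. On the left-hand side this group is bonded to C2, the carbon end of the nitrile oxide, and on the right-hand side it is still bonded to C2, now a ring atom, so it stands directly on an atom whose bonds change.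

The four numbers rest on the structures optimised at B3LYP-D3(BJ)/def2-SVP; two reaction energies within 1.0 kcal/mol of each other are too close to call; otherwise the more negative one is named as the lower; gas phase and electronic energy are common to the four reaction energies; a reaction energy is, for both members, the difference between the separate, relaxed molecules of the two sides, left-hand side subtracted from right-hand side. The reaction energies at B3LYP-D3(BJ)/def2-SVP are -41.9 kcal/mol (the hydrogen member) and -51.7 kcal/mol (the chloro member); the two differ by 9.8 kcal/mol, with the chloro member the lower. Taken at ωB97M-V/def2-TZVP, the reaction energy is -48.2 kcal/mol in the hydrogen member's case and -58.4 kcal/mol in the chloro member's; the two differ by 10.2 kcal/mol, with the chloro member the lower. The chloro member's reaction energy less the hydrogen member's equals the energy of an exchange on paper, in which the chloro member's reaction runs forwards and the hydrogen member's backwards. Between B3LYP-D3(BJ)/def2-SVP and ωB97M-V/def2-TZVP the shifts in reaction energy are -6.3 kcal/mol for the hydrogen member, -6.7 kcal/mol for the chloro member; with its sign, the difference is -9.8 kcal/mol before and -10.2 kcal/mol after the change, 0.4 kcal/mol apart. The count for this class covers 935 pairs built from 1,017 reactions: signs aside, the median is 7.1 kcal/mol for a reaction energy's shift and 0.5 kcal/mol for a difference's change, and 1.1 kcal/mol bounds the change in eight pairs out of ten; of 676 pairs with a lower member at B3LYP-D3(BJ)/def2-SVP, that member is still the lower at ωB97M-V/def2-TZVP in 588, the other one in none, and the call is too close in 88; this pair was itself counted for the class. If a further pair from the class is to be judged, take the difference as it stands at B3LYP-D3(BJ)/def2-SVP and use that value at ωB97M-V/def2-TZVP: eight pairs out of ten stay within 1.1 kcal/mol; in 588 of the 676 ranked pairs the lower member stays the same; a difference changes by 0.5 kcal/mol in the median, a reaction energy on its own shifts by 7.1 kcal/mol: at least twice as much; the 1.1 kcal/mol reflects how the differences scatter, not how accurate either level is. In this pair the difference changes by 0.4 kcal/mol, within the rule's 1.1 kcal/mol; the chloro member stays the lower member, at B3LYP-D3(BJ)/def2-SVP and at ωB97M-V/def2-TZVP.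

How often such an estimate holds was counted on some computed cases of the class; for further cases it may hold less often.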